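Question: which bonds have to be made and broken in `C[N-:2][N+:4]#[C:8]C(F)(F)F.CC(=O)OCC[C:9]#[CH:6]>>CC(=O)OCC[c:9]1[n:2](C)[n:4][c:8](C(F)(F)F)[cH:6]1`, and what does the step's reaction energy come to?

The bonds to make are C8-C6 and N2-C9. As drawn, from left to right, this step is a 1,3-dipolar cycloaddition of a nitrile imine to an alkyne.

The nitrile imine `C[N-:2][N+:4]#[C:8]C(F)(F)F` brings a chain of three reacting atoms, N2, N4 and C8. N2 carries the formal negative charge and N4 the formal positive charge, and a triple bond joins N4 to C8. A methyl group stands on N2, and a trifluoromethyl group stands on C8. The alkyne `CC(=O)OCC[C:9]#[CH:6]` brings the triple bond C6-C9 at the end of its chain. C6 is the terminal carbon and bears a hydrogen, while C9 bears a two-carbon tether that ends in an acetate ester.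

The product `CC(=O)OCC[c:9]1[n:2](C)[n:4][c:8](C(F)(F)F)[cH:6]1` is a single molecule with a five-membered ring made up of N2, N4, C8, C6 and C9. The new bond N2-C9 places the methyl group and the ester tether on adjacent ring atoms. The new bond C8-C6 places the trifluoromethyl group beside the ring hydrogen. Nothing is drawn as broken outright: C8-N4 and C6-C9, both triple bonds on the left, are each a double bond in the Kekulé drawing of the ring. The product's drawing carries neither of the two formal charges.

For both reaction energies the reactant side's energy is taken off the product side's: a difference between the separate, relaxed molecules of the two sides; in this class two molecules become one; the geometries, the harmonic frequencies and the energies all come from one level, B3LYP-D3(BJ)/def2-SVP in the gas phase; free energies are for ideal gases at 298.15 K, each species at 1 atm. In electronic energy the reaction energy is -120.2 kcal/mol, in free energy -98.1 kcal/mol: this step's correction comes to +22.1 kcal/mol. By itself the entropy term is +17.7 kcal/mol: of two molecules' translation and rotation only one molecule's is left in the product; beside the entropy term stands +4.4 kcal/mol of zero-point energy and thermal enthalpy. Class aside, over 22,021 computed steps in which two molecules become one, none larger than 28 non-hydrogen atoms, the middle one of the corrections is +18.1 kcal/mol; four in five stay between +16.1 kcal/mol and +19.7 kcal/mol; where no class is known, add 18.1 kcal/mol to the electronic reaction energy and keep a margin of 2.0 kcal/mol. The margin is too narrow for some kinds of joining, though, whose correction is only about 15 kcal/mol. Narrowed to this class (384 counted steps) the median correction is +20.0 kcal/mol and four in five fall between +18.5 kcal/mol and +21.5 kcal/mol; this step lies over that range. With the class known, add 20.0 kcal/mol to a further step's electronic reaction energy to get the one in free energy, with a margin of 1.5 kcal/mol, as far as that range reaches from the median; the margins told here describe the correction's spread, not the reaction energy's accuracy. On this step, by the count of molecules alone, -120.2 kcal/mol plus 18.1 kcal/mol gives -102.1 kcal/mol, 4.0 kcal/mol from the computed -98.1 kcal/mol: outside the count's margin of 2.0 kcal/mol. By the class's rule the estimate is -120.2 kcal/mol plus 20.0 kcal/mol, or -100.2 kcal/mol: a gap of 2.1 kcal/mol to the computed -98.1 kcal/mol, outside that rule's margin of 1.5 kcal/mol; here the class's rule comes nearer.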